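`Cl/[CH:9]=[CH:4]\[CH2:3][N:8]=[N+:1]=[N-:7]`

N7-C9 has to be made and N8-C3 has to be broken in `Cl/[CH:9]=[CH:4]\[CH2:3][N:8]=[N+:1]=[N-:7]>>Cl[C@@H:9]([N:7]=[N+:1]=[N-:8])[CH:4]=[CH2:3]`. The step drawn here, read from left to right, is a [3,3]-sigmatropic shift of an allylic azide (Winstein rearrangement). The reactant is a three-carbon chain: C3 is a methylene carbon carrying the azide through N8, C4 and C9 are joined by the double bond, and C9 carries chlorine and one hydrogen. Chlorine on C9 and the azide-bearing C3 are drawn cis across that double bond. The azide runs N8, N1, N7, with N1 positive and the terminal N7 negative. The new bond joins N7 to C9, at the other end of the chain from C3. C4-C9 drops to a single bond, and C3-C4 rises to a double bond. In the product C9 is a stereocentre bearing chlorine, hydrogen, N7 and C4, C3 is the methylene end of a new vinyl group, and N8 is the negative terminal nitrogen. Measured from the reactant at its lowest located minimum, the two barriers share one level, B3LYP-D3(BJ)/def2-SVP in the gas phase, which also gave geometries and harmonic frequencies; in this class one molecule passes through the saddle point. The energy that vibrations keep at absolute zero, the zero-point energy, differs between starting point and saddle point: that difference is added to the electronic barrier. The electronic barrier of this step, 28.4 kcal/mol, becomes 27.0 kcal/mol with zero-point energy: the correction amounts to -1.4 kcal/mol. -1.4 kcal/mol is the median correction over 71 of the class's steps, and -1.6 kcal/mol to -1.1 kcal/mol holds four in five of them; the step told here lies inside that range. Taking 1.4 kcal/mol off the electronic barrier of each of these steps gave the one with zero-point energy to within 0.3 kcal/mol in at least four cases in five: the margin to keep. Here: 27.0 kcal/mol with the median correction, 27.0 kcal/mol by the calculation: 0.0 kcal/mol apart, inside the margin.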